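A: Start with what the forecaster could see. It had the two drawn structures, `[CH-:6]=[N+:2]=[C:4](N)[CH:3](C)C` and `C=NC(N)=C(C)C`, the list of bonds that change, and the method. It had no length, no energy and no bond order from the calculation.

B: And what do the drawings alone say?

A: H3 sits on C3, the carbon that carries the two methyl groups. C3 is joined to C4, C4 bears the amino group and is joined to N2, and N2 is joined to C6. As drawn, N2 carries a formal positive charge and C6 a formal negative one. C3-H3 breaks and C6-H3 forms. The product is drawn without formal charges.

B: So the hydrogen travels from one end of a four-atom chain to the other. How large is the ring at the saddle point?

A: Five atoms: H3, C3, C4, N2 and C6.

B: How did the forecaster get from there to a barrier?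

A: The forecaster pictured the step as an internal proton transfer from a carbon acid to a carbanion. It reasoned that the uncharged product should lie well below the charge-separated reactant. On the one hand it expected this driving force to keep the barrier under that of an ordinary neutral hydrogen shift. On the other hand it expected the small ring to bend the angle at the moving hydrogen away from linear, and that this would cost energy.

B: And the geometry?

A: The forecaster argued that the driving force should push the transition state toward the reactant side. It therefore expected the breaking bond to be stretched only moderately, and it expected the forming bond to be still long. Its guess for the position was early.

B: Then to the calculation. Geometry before energy, please.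

A: The hydrogen starts with a C3-H3 distance of 1.10 Å at the reactant end of the path. The saddle point has C6-H3 at 1.56 Å and C3-H3 at 1.36 Å at the transition state. Once the transfer is complete the calculation gives a C6-H3 distance of 1.11 Å at the product end of the path.

B: Lengths are one measure. What about bond orders?

A: A convention is needed for that: by bond order is meant the Wiberg bond order in the IAO basis, by charge the IAO charge, at B3LYP-D3(BJ)/def2-SVP. The calculation gives C3-H3 with a bond order of 0.51 at the transition state and C6-H3 with a bond order of 0.40. The backbone takes part as well, with C4-C3 with a bond order of 1.18 and C4-N2 with a bond order of 1.30.

B: How far along is the transfer, counted that way?

A: The two forming and breaking bonds have made 44% of their change in bond order on average. As for the course of the path, the path runs in one stage, and along the path C3-H3 and C6-H3 change together.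

B: The forecaster spoke of a proton. What charge does the moving hydrogen carry?

A: The calculation gives 0.14 e on H3 at the reactant end of the path and then 0.13 e on H3 at the transition state. The accepting carbon has -0.26 e on C6 at the reactant end of the path and then -0.21 e on C6 at the transition state.

B: Now the energies. Under which convention?

A: For all of them, the level is ωB97M-V/def2-TZVP//B3LYP-D3(BJ)/def2-SVP in the gas phase and the energies are given in electronic energy, unless something else is named; a barrier is counted from the minimum at the reactant end of the path. The calculation gives a barrier of 22.1 kcal/mol in electronic energy above the minimum at the reactant end of the path at ωB97M-V/def2-TZVP//B3LYP-D3(BJ)/def2-SVP in the gas phase.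

B: And the driving force?

A: The calculation gives a reaction energy of -28.0 kcal/mol in electronic energy between the minima at the two ends of the path at ωB97M-V/def2-TZVP//B3LYP-D3(BJ)/def2-SVP in the gas phase.

B: Then the verdicts, item by item. The barrier?

A: On the height, the blind forecast of 27.0 kcal/mol for the barrier in electronic energy above the minimum at the reactant end of the path at ωB97M-V/def2-TZVP//B3LYP-D3(BJ)/def2-SVP in the gas phase came out 4.9 kcal/mol too high.

B: The breaking bond?

A: For the bond that the hydrogen leaves, the blind forecast of 1.32 Å for C3-H3 at the transition state came out 0.04 Å too short, which counts as a hit.

B: The forming one?

A: At the accepting carbon, the forecast of 1.42 Å for C6-H3 came out 0.14 Å too short, which counts as a hit.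

B: And where the saddle point lies on the path?

A: On the position, the blind forecast that the transition state would be early does not hold: the transition state is central.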